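`CO[C:8]1=[C:1](C(C)(C)C)[CH2:5][C:2](=O)[O:3][CH2:6]1>>CO[C:8]([C:1](C(C)(C)C)=[CH2:5])=[CH2:6].O=[C:2]=[O:3]`

`CO[C:8]1=[C:1](O[Si](C)(C)C)[CH2:5][C:2](=O)[O:3][CH2:6]1>>CO[C:8]([C:1](O[Si](C)(C)C)=[CH2:5])=[CH2:6].O=[C:2]=[O:3]`

As drawn, from left to right, either reaction is a retro-hetero-Diels-Alder loss of carbon dioxide from a 3,6-dihydro-2-pyranone to a diene.

The tert-butyl member and the trimethylsiloxy member start from the same frame: a six-membered cyclic ester with one ring double bond and a methoxy group on that double bond. Going round the ring, C2 is the carbonyl carbon and is bonded to the ring oxygen O3. O3 is bonded to the methylene carbon C6, and C6 to C8, which carries the methoxy group. C8 is double-bonded to C1, C1 is bonded to the methylene carbon C5, and C5 is bonded back to C2. Two bonds break in both reactions: C5-C2 and C6-O3. C5-C1 rises to a double bond, C8-C6 rises to a double bond, and C1-C8 drops to a single bond. O3-C2 rises to a double bond. C2, O3 and the carbonyl oxygen leave as carbon dioxide, and the other product is an open-chain diene with methylene ends at C5 and C6. The one change is the group on C1: a tert-butyl group, attached through carbon, in the tert-butyl member, and a trimethylsiloxy group, attached through oxygen, in the trimethylsiloxy member. C1 stands on neither breaking bond, but its two ring bonds both change order, and it is bonded to C5, an atom of a breaking bond. The group stays on C1 in the diene.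

All barriers here are electronic energies in the gas phase; a barrier means, for both members, the height above the reactant at its lowest located minimum; a gap is called only where it is larger than 1.0 kcal/mol; the energies at both levels rest on the geometries optimised at B3LYP-D3(BJ)/def2-SVP.

At B3LYP-D3(BJ)/def2-SVP the barrier is 36.3 kcal/mol for the tert-butyl member and 30.8 kcal/mol for the trimethylsiloxy member; the trimethylsiloxy member's is the lower by 5.5 kcal/mol.

At B3LYP-D3(BJ)/def2-TZVP the calculation gives 34.0 kcal/mol for the tert-butyl member and 29.0 kcal/mol for the trimethylsiloxy member; between the two lies a gap of 5.0 kcal/mol, the trimethylsiloxy member being the lower.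

Between B3LYP-D3(BJ)/def2-SVP and B3LYP-D3(BJ)/def2-TZVP the two barriers move by -2.3 kcal/mol (the tert-butyl member) and -1.8 kcal/mol (the trimethylsiloxy member): the gap (the trimethylsiloxy member's barrier less the tert-butyl member's) goes from -5.5 kcal/mol to -5.0 kcal/mol and so moves by 0.5 kcal/mol.

Across 387 counted pairs of 306 reactions in this class, barriers move by 3.0 kcal/mol in the median, gaps by 0.4 kcal/mol, each taken without its sign; in eight of ten pairs the gap moves by 0.8 kcal/mol at most; of the 267 pairs whose gap is called at B3LYP-D3(BJ)/def2-SVP, the order at B3LYP-D3(BJ)/def2-TZVP is the same in 244, the reverse in none and too close to call in 23; this pair is among those counted.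

Turning to a further pair of the class, what the gap is at B3LYP-D3(BJ)/def2-SVP serves as the estimate at B3LYP-D3(BJ)/def2-TZVP, and eight of ten stay within 0.8 kcal/mol of that; a barrier by itself moves by 3.0 kcal/mol in the median, at least twice as far as a gap (0.4 kcal/mol); the 0.8 kcal/mol comes from the spread of the gaps' moves and says nothing of the error of either level.

The gap of this pair moves by 0.5 kcal/mol, which lies within the 0.8 kcal/mol that covers eight cases of ten; and the order stands: the lower barrier is the trimethylsiloxy member's at B3LYP-D3(BJ)/def2-SVP and at B3LYP-D3(BJ)/def2-TZVP.

How often such an estimate holds was counted on some computed cases of the class; for further cases it may hold less often.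

The barriers are better taken from ωB97M-V/def2-TZVP, which on the same geometries gives 42.8 kcal/mol for the tert-butyl member and 36.6 kcal/mol for the trimethylsiloxy member.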